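Notes to self on one saddle point, read at several levels. Bonds to make and break in `N#CC[C:1]#[N+:3][S-:8].C[C:7](C)=[CH:4]OC(F)(F)F>>C[C:7]1(C)[S:8][N:3]=[C:1](CC#N)[C@H:4]1OC(F)(F)F`: C1-C4 forms and S8-C7 forms, and nothing breaks outright. C4-C7 drops to a single bond. C1-N3 is drawn triple on the left and double on the right.

As drawn, from left to right, this step is a 1,3-dipolar cycloaddition of a nitrile sulfide to an alkene.

Reading the partners: S8 is bonded to N3, with the formal negative charge on S8 and the formal positive charge on N3. C1 carries a methylene group with a cyano group on it. C4 bears one hydrogen and the trifluoromethoxy group, and C7 bears two methyl groups. C1 ends up joined to C4 and S8 to C7, so a ring closes. The drawn product has five ring atoms: C1, N3, S8, C7 and C4.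

The saddle point and the minima on both sides were optimised at B3LYP-D3(BJ)/def2-SVP, and each other level here is a single point on those geometries. How high is the barrier at the geometry's own level? What do the other levels give for this saddle point, and what for the reaction energy?

Convention for these notes: barriers are counted from the separated molecules; unless something else is named they are given in electronic energy, in the gas phase, at B3LYP-D3(BJ)/def2-SVP. The starting number is a barrier in electronic energy above the separated molecules at B3LYP-D3(BJ)/def2-SVP in the gas phase that comes to 3.8 kcal/mol. With the basis set swapped, the calculation has a barrier in electronic energy above the separated molecules at B3LYP-D3(BJ)/def2-TZVP//B3LYP-D3(BJ)/def2-SVP in the gas phase that comes to 7.4 kcal/mol. The next two single points share one functional and differ in basis set. The first of that pair carries a barrier in electronic energy above the separated molecules at M06-2X/6-31G(d)//B3LYP-D3(BJ)/def2-SVP in the gas phase that comes to 8.0 kcal/mol. Its partner carries a barrier in electronic energy above the separated molecules at M06-2X/6-311+G(d,p)//B3LYP-D3(BJ)/def2-SVP in the gas phase that comes to 8.3 kcal/mol. The final single point, with another functional again, carries a barrier in electronic energy above the separated molecules at ωB97M-V/def2-TZVP//B3LYP-D3(BJ)/def2-SVP in the gas phase that comes to 8.9 kcal/mol.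

Now the reaction energies, levels in the same sequence. The geometry's own level returns a -48.7 kcal/mol reaction energy in electronic energy between the separate, relaxed molecules of the two sides at B3LYP-D3(BJ)/def2-SVP in the gas phase. The swapped basis set returns a -44.6 kcal/mol reaction energy in electronic energy between the separate, relaxed molecules of the two sides at B3LYP-D3(BJ)/def2-TZVP//B3LYP-D3(BJ)/def2-SVP in the gas phase. The pair returns a -54.0 kcal/mol reaction energy in electronic energy between the separate, relaxed molecules of the two sides at M06-2X/6-31G(d)//B3LYP-D3(BJ)/def2-SVP in the gas phase and a -52.2 kcal/mol reaction energy in electronic energy between the separate, relaxed molecules of the two sides at M06-2X/6-311+G(d,p)//B3LYP-D3(BJ)/def2-SVP in the gas phase. The final single point returns a -56.3 kcal/mol reaction energy in electronic energy between the separate, relaxed molecules of the two sides at ωB97M-V/def2-TZVP//B3LYP-D3(BJ)/def2-SVP in the gas phase.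

Now the barrier shifts, same sequence again. For the swapped basis set, set against B3LYP-D3(BJ)/def2-SVP, B3LYP-D3(BJ)/def2-TZVP//B3LYP-D3(BJ)/def2-SVP raises the barrier, counted from the separated molecules, by 3.5 kcal/mol, both in electronic energy in the gas phase. For the first of the pair, set against B3LYP-D3(BJ)/def2-SVP, M06-2X/6-31G(d)//B3LYP-D3(BJ)/def2-SVP raises the barrier, counted from the separated molecules, by 4.2 kcal/mol, both in electronic energy in the gas phase. For its partner, set against B3LYP-D3(BJ)/def2-SVP, M06-2X/6-311+G(d,p)//B3LYP-D3(BJ)/def2-SVP raises the barrier, counted from the separated molecules, by 4.5 kcal/mol, both in electronic energy in the gas phase. And for the final single point, set against B3LYP-D3(BJ)/def2-SVP, ωB97M-V/def2-TZVP//B3LYP-D3(BJ)/def2-SVP raises the barrier, counted from the separated molecules, by 5.0 kcal/mol, both in electronic energy in the gas phase.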